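`COC(=O)OC[C@:5]1([N:3](C)C)[N:4]=[N:1]1`

Notes for later: one saddle point, several barriers.

Bonds to track: C5-N4 and C5-N1 both break in `COC(=O)OC[C@:5]1([N:3](C)C)[N:4]=[N:1]1>>COC(=O)OC[C:5][N:3](C)C.[N:4]#[N:1]`. As drawn, from left to right, this step is a loss of dinitrogen from a diazirine to a carbene. Reading the left side, C5, N4 and N1 make a three-membered ring, with N4-N1 drawn as a double bond. C5 also carries the dimethylamino nitrogen N3 and a methylene bearing the methyl carbonate group. On the right, C5 is bonded only to N3 and that methylene, and N4-N1 is drawn as a triple bond in a separate molecule.

How high is the saddle point between these two ends? When someone quotes "the barrier", which number do they mean? How much does it move with the kind of energy, and how much with the level?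

Unless something else is named, an energy here is an electronic energy at ωB97M-V/def2-TZVP on geometries from B3LYP-D3(BJ)/def2-SVP in the gas phase, and a barrier is counted from the reactant at its lowest located minimum. For this step the calculation gives a barrier in electronic energy above the reactant at its lowest located minimum at ωB97M-V/def2-TZVP//B3LYP-D3(BJ)/def2-SVP in the gas phase that comes to 17.5 kcal/mol.

Now go through the kinds of energy one at a time. With the zero-point term included, the step has a barrier in electronic energy with zero-point energy above the reactant at its lowest located minimum at ωB97M-V/def2-TZVP//B3LYP-D3(BJ)/def2-SVP in the gas phase that comes to 15.7 kcal/mol. Enthalpy is next, with a barrier in enthalpy above the reactant at its lowest located minimum at ωB97M-V/def2-TZVP//B3LYP-D3(BJ)/def2-SVP in the gas phase that comes to 16.0 kcal/mol. The harmonic treatment of free energy gives a barrier in free energy (harmonic, 1 atm) above the reactant at its lowest located minimum at ωB97M-V/def2-TZVP//B3LYP-D3(BJ)/def2-SVP in the gas phase that comes to 15.4 kcal/mol. A different treatment of the low modes gives a barrier in free energy (low modes after Grimme, 1 atm) above the reactant at its lowest located minimum at ωB97M-V/def2-TZVP//B3LYP-D3(BJ)/def2-SVP in the gas phase that comes to 15.3 kcal/mol.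

For dissolved species, the standard state is the reference concentration at which a free energy is quoted. On that footing, the harmonic route has a barrier in free energy (harmonic, 1 M) above the reactant at its lowest located minimum at ωB97M-V/def2-TZVP//B3LYP-D3(BJ)/def2-SVP in the gas phase that comes to 15.4 kcal/mol. The low-mode route has a barrier in free energy (low modes after Grimme, 1 M) above the reactant at its lowest located minimum at ωB97M-V/def2-TZVP//B3LYP-D3(BJ)/def2-SVP in the gas phase that comes to 15.3 kcal/mol.

Next, go back to bare electronic energy, leave the structures alone and swap the functional and the basis set. Keeping the structures of the saddle point and of the minima on both sides as B3LYP-D3(BJ)/def2-SVP gave them, the barrier in electronic energy above the reactant at its lowest located minimum in the gas phase is 14.5 kcal/mol at B3LYP-D3(BJ)/def2-SVP, 11.7 kcal/mol at B3LYP-D3(BJ)/def2-TZVP, 19.1 kcal/mol at PBE0-D3(BJ)/def2-SVP, 16.6 kcal/mol at PBE0-D3(BJ)/def2-TZVP and 17.5 kcal/mol at ωB97M-V/def2-TZVP. Each of the other levels can also be set against the one that supplied the geometries. For the first of them, going from B3LYP-D3(BJ)/def2-SVP to B3LYP-D3(BJ)/def2-TZVP//B3LYP-D3(BJ)/def2-SVP, in electronic energy in the gas phase, lowers the barrier, counted from the reactant at its lowest located minimum, by 2.8 kcal/mol. For the second, going from B3LYP-D3(BJ)/def2-SVP to PBE0-D3(BJ)/def2-SVP//B3LYP-D3(BJ)/def2-SVP, in electronic energy in the gas phase, raises the barrier, counted from the reactant at its lowest located minimum, by 4.6 kcal/mol. For the third, going from B3LYP-D3(BJ)/def2-SVP to PBE0-D3(BJ)/def2-TZVP//B3LYP-D3(BJ)/def2-SVP, in electronic energy in the gas phase, raises the barrier, counted from the reactant at its lowest located minimum, by 2.1 kcal/mol.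

Where does the step lead? The step shows a reaction energy in electronic energy between the minima at the two ends of the path at B3LYP-D3(BJ)/def2-SVP in the gas phase that comes to -21.3 kcal/mol. It has a reaction energy in electronic energy between the minima at the two ends of the path at ωB97M-V/def2-TZVP//B3LYP-D3(BJ)/def2-SVP in the gas phase that comes to -24.9 kcal/mol.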